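`C[N-:6][N+:5]#[C:9]c1ccc(F)cc1.C=[C:2]=[CH2:8]`

Which bonds change when these two molecules react, and what does the calculation give for the barrier?

The bonds to make are C9-C2 and N6-C8, and no bonded pair of atoms comes apart entirely, as the labelled reaction lets you check: `C[N-:6][N+:5]#[C:9]c1ccc(F)cc1.C=[C:2]=[CH2:8]>>C=[C:2]1[C:9](c2ccc(F)cc2)=[N:5][N:6](C)[CH2:8]1`. As drawn, from left to right, this step is a 1,3-dipolar cycloaddition of a nitrile imine to an alkene.

Take the nitrile imine, `C[N-:6][N+:5]#[C:9]c1ccc(F)cc1`, and read along its chain of three atoms. N6 carries a methyl group and a formal negative charge. N5, in the middle, carries a formal positive charge and is joined to C9 by a triple bond as drawn. C9 carries a para-fluorophenyl ring and no hydrogen.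

The partner, `C=[C:2]=[CH2:8]`, is allene: three carbons in a row, joined by two double bonds. C2 is the central carbon and carries no hydrogen. C8 is one terminal methylene, and the other terminal methylene has no label.

The drawing pairs the two ends of the chain with two neighbouring allene carbons. The carbon end, C9, meets the central carbon, C2, and the nitrogen end, N6, meets the terminal carbon, C8. C2-C8 drops to a single bond. C9-N5 goes from a triple bond in the drawing to a double bond. The double bond from C2 to the unlabelled methylene stands on both sides of the arrow.

The product, `C=[C:2]1[CH2:8][N:6](C)[N:5]=[C:9]1c1ccc(F)cc1`, is neutral and has a new five-membered ring made of C2, C9, N5, N6 and C8. In it, C2 bears the exocyclic methylene, C9 keeps its aryl ring, N6 keeps its methyl group, and C8 keeps its two hydrogens.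

The geometries come from B3LYP-D3(BJ)/def2-SVP; the barriers, electronic energies in the gas phase, count from the separated molecules. At M06-2X/def2-TZVP this step's barrier is 10.2 kcal/mol, at ωB97M-V/def2-TZVP 9.4 kcal/mol: a move by -0.8 kcal/mol. Among the 173 steps of its class computed alike the median move is -1.2 kcal/mol; between -1.7 kcal/mol and -0.7 kcal/mol lie eight of ten: this step lies inside that span. A next step of this class computed alike: its barrier at M06-2X/def2-TZVP plus the class's median, give or take 0.5 kcal/mol, is what to expect at ωB97M-V/def2-TZVP: it held in eight of ten or more of these steps. For this step too the sum came within the allowance: 9.0 kcal/mol, 0.4 kcal/mol from its barrier at ωB97M-V/def2-TZVP; without the median added the miss is 0.8 kcal/mol; this step is one of the 173 steps counted.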